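`C[C:8]1=[CH:3][CH:7]=[CH:5]C1.O=C[C:9](F)=[CH2:4]`

Two bonds have to be made, C8-C4 and C5-C9, and both close in the same step, while the reacting atoms form a ring of six atoms at the transition state. Nothing breaks outright: C8-C3, C7-C5 and C4-C9 each drop to a single bond, and C3-C7 rises to a double bond. For the methyl member the whole change is `C[C:8]1=[CH:3][CH:7]=[CH:5]C1.O=C[C:9](F)=[CH2:4]>>C[C@@:8]12C[C@@H:5]([CH:7]=[CH:3]1)[C@:9](F)(C=O)[CH2:4]2`. The diene `C[C:8]1=[CH:3][CH:7]=[CH:5]C1` meets `[CH2:4]=[C:9](F)C=O`, in which C9 carries fluorine and a formyl group and C4 is a methylene end. That partner stays the same in all members. In the product the methylene of the five-membered ring remains as a one-carbon bridge between C8 and C5, and a new six-membered ring runs through C8, C3, C7, C5, C9 and C4.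

What varies is the group on C8, and C8 is itself a reacting atom, one end of the diene. C5, the other end, bears hydrogen in every member. The group therefore stands directly on one of the two new bonds and two atoms away from the other. By the atom attached to C8, the members fall into three groups: carbon in the methyl member and in the ethyl member `CCC1=CC=CC1`, oxygen in the methoxy member `COC1=CC=CC1`, and chlorine in the chloro member `ClC1=CC=CC1`.

How high is the barrier for each group, and what else changes from one member to the next? Unless something else is named, an energy here is an electronic energy at ωB97M-V/def2-TZVP on geometries from B3LYP-D3(BJ)/def2-SVP in the gas phase, and a barrier is counted from the separated molecules. The calculation finds an 11.4 kcal/mol barrier in electronic energy above the separated molecules at ωB97M-V/def2-TZVP//B3LYP-D3(BJ)/def2-SVP in the gas phase for the methyl member. Set side by side, the barrier in electronic energy above the separated molecules at ωB97M-V/def2-TZVP//B3LYP-D3(BJ)/def2-SVP in the gas phase for the ethyl member, 11.4 kcal/mol, is lower than that for the methoxy member, 12.6 kcal/mol. Next comes a 12.4 kcal/mol barrier in electronic energy above the separated molecules at ωB97M-V/def2-TZVP//B3LYP-D3(BJ)/def2-SVP in the gas phase for the chloro member. The four values span a range of 1.2 kcal/mol between the lowest and the highest value of the barrier in electronic energy above the separated molecules at ωB97M-V/def2-TZVP//B3LYP-D3(BJ)/def2-SVP in the gas phase in the series.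

What about the energy of the step as a whole, from the separate reactants to the product? In the calculation, in rising order of the reaction energy in electronic energy between the separate, relaxed molecules of the two sides at ωB97M-V/def2-TZVP//B3LYP-D3(BJ)/def2-SVP in the gas phase: the chloro member, -33.6 kcal/mol; the ethyl member, -32.5 kcal/mol, and the methyl member, -32.5 kcal/mol, about the same; the methoxy member, -29.6 kcal/mol.

Attention then turns to the saddle point, and to the two new bonds there. By bond order is meant the Wiberg bond order in the IAO basis, at B3LYP-D3(BJ)/def2-SVP. How far along the path does the structure stand? For this series, the transition state is early in all four members. Which of the two new bonds has come further? C8-C4 at the transition state of the methyl member, 2.04 Å, is shorter than C5-C9, 2.47 Å, and at the transition state of the methyl member, C5-C9 is less advanced than C8-C4. At the transition state of the ethyl member, C8-C4 is further along than C5-C9, and at the transition state of the chloro member, C8-C4 is further along than C5-C9.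

What does the bond at the hydrogen-bearing end of the diene look like across the series? In the optimised structures, in rising order of the length of C5-C9 at the transition state: the methoxy member, 2.35 Å; the chloro member, 2.47 Å, and the ethyl member, 2.47 Å, and the methyl member, 2.47 Å, about the same. At the bond to the substituted carbon, the methoxy member has a C8-C4 distance of 2.04 Å at the transition state of the methoxy member.

How much of the bonding change has been reached in each member? On average the two forming bonds stand at 39% of their change in bond order, and on average the two forming bonds stand at 37% of their change in bond order at the transition state of the methyl member. On average the two forming bonds stand at 36% of their change in bond order at the transition state of the ethyl member, and on average the two forming bonds stand at 36% of their change in bond order at the transition state of the chloro member.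

How evenly do the two new bonds change? In the optimised structures, in rising order of the synchronicity at the transition state: the ethyl member, 0.66, and the methyl member, 0.67, and the chloro member, 0.68, about the same; the methoxy member, 0.76.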